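At the reactant end of the path nothing has changed yet, and there are still two separate molecules, with the bicyclic product drawn on the far side of the arrow: `C[c:2]1[n:6][n:3][cH:5][n:8][n:7]1.C/[CH:9]=[CH:1]/CO>>C[C@@:2]12[N:6]=[N:3][C@@H:5]([N:8]=[N:7]1)[C@@H:9](C)[C@@H:1]2CO`.

The step drawn here, read from left to right, is a Diels-Alder reaction of an azine with an alkene.

The azine is `C[c:2]1[n:6][n:3][cH:5][n:8][n:7]1`, a six-membered ring of four nitrogens and two carbons. Read around the ring, C2 is bonded to N6 and N7, and C5 is bonded to N3 and N8. That leaves the nitrogens as two adjacent pairs, N6 with N3 and N7 with N8, and the two carbons across the ring from each other. C2 carries a methyl group; C5 carries a single hydrogen. The two ring carbons that react are therefore different as drawn.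

The alkene is `C/[CH:9]=[CH:1]/CO`, a four-carbon allylic alcohol with a trans double bond between C9 and C1. C9 carries a methyl group and one hydrogen. C1 carries a hydroxymethyl group and one hydrogen. The hydroxyl oxygen stands one carbon away from C1, and none of its bonds changes in this step.

Now follow the atoms. Two bonds form. C2-C1 is a new bond from the ring carbon with the methyl group to the alkene carbon with the hydroxymethyl group. C5-C9 is a new bond from the ring carbon with the hydrogen to the alkene carbon with the methyl group. No bond breaks outright, and no atom leaves. The rest of the change is a reshuffling of bond order. C1-C9 drops to a single bond. Inside the old ring, C2-N6, C2-N7, N3-C5 and N8-C5 each drop to a single bond, while N6-N3 and N7-N8 each rise to a double bond.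

What comes out is `C[C@@:2]12[N:6]=[N:3][C@@H:5]([N:8]=[N:7]1)[C@@H:9](C)[C@@H:1]2CO`. C2 and C5 are now bridgeheads joined by three two-atom bridges: the nitrogen pair N6 and N3, the nitrogen pair N7 and N8, and the carbon pair C9 and C1. C2 keeps its methyl group and C5 its hydrogen, and the methyl and hydroxymethyl groups stay on C9 and C1. All four of these carbons are drawn as stereocentres.

Energies are electronic, at B3LYP-D3(BJ)/def2-SVP in the gas phase, counted from the complex of the two partners; how far a bond has come means the share made of its change in Wiberg bond order between the path's two ends. This step's barrier is 17.5 kcal/mol and its reaction energy -14.0 kcal/mol. At the saddle point C2-C1 measures 2.20 Å (bond order 0.35) and C5-C9 measures 2.13 Å (bond order 0.37). There the two forming bonds have come 39% of their way on the mean; in its class, 210 steps computed alike, the median is 42% and eight of ten lie between 39% and 44%: this step lies at the lower edge of that span, within a point of its end. Cut in two at their median reaction energy, -7.0 kcal/mol, these steps part so: the more downhill half has its saddle points at a median of 41%, the other half at 43%: in this class the bonds have come less far at the saddle points of the more downhill steps; this step is of the more downhill half. Its class beside two others computed alike, in the order of their median reaction energies; each gives that median and the median of how far the bonds have come at the saddle points: 3,848 steps of the kind a Diels-Alder reaction: -34.9 kcal/mol, 35%; 195 steps of the kind a rearrangement of an isocyanide to a nitrile: -19.3 kcal/mol, 61%; this step's own class, 210 steps: -7.0 kcal/mol, 42%. A next step of this step's class has 3 points to allow for around the class's median: eight of ten or more of its steps keep within that; less far the more downhill that next step is. For steps of this kind the more reliable ωB97M-V/def2-TZVP puts the reaction energy about 6 kcal/mol lower than B3LYP-D3(BJ)/def2-SVP does, which would make it about -20 kcal/mol for this step. At ωB97M-V/def2-TZVP the median reaction energy for this step's class would be about -13 kcal/mol in place of -7.0 kcal/mol.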